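`[CH:6]#[N+:9][CH2-:3].CCC[C:7]#[N:8]>>CCC[C:7]1=[N:8][CH2:3][N:9]=[CH:6]1`

`[CH:6]#[N+:9][CH2-:3].FC(F)(F)[C:7]#[N:8]>>FC(F)(F)[C:7]1=[N:8][CH2:3][N:9]=[CH:6]1`

One class holds both reactions shown: taken from left to right as drawn, either one is a 1,3-dipolar cycloaddition of a nitrile ylide to a cyano group.

The single change between the two structures is the group on C7: propyl in the propyl member, trifluoromethyl in the trifluoromethyl member. In both, the left-hand side is two separate molecules: the nitrile ylide, a chain of C6, N9 and C3 with a formal plus on N9 and a formal minus on C3, and the partner with its cyano group, C7 triple-bonded to N8. The right-hand side is one molecule with a five-membered ring of C7, N8, C3, N9 and C6. It has two bonds that the left-hand side lacks: C6-C7 and C3-N8. No bond is lost outright, but C7-N8 is drawn double on the right, the ylide's triple bond at C6 likewise, and the formal charges are gone. The changed group is bonded to the cyano carbon C7 on the left and to the ring carbon C7 on the right, so on each side it sits directly on an atom whose bonds change.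

A reaction energy is, for both members, the difference between the separate, relaxed molecules of the two sides, left-hand side subtracted from right-hand side; which member has the lower, that is the more negative, reaction energy is said only for differences above 1.0 kcal/mol; structures are not part of the comparison: reactants and products are those of B3LYP-D3(BJ)/def2-SVP, and so are the harmonic frequencies; the level B3LYP-D3(BJ)/def2-SVP and the gas phase are common to the four reaction energies; each free energy is that of ideal gases at 1 atm and 298.15 K; two molecules end as one in both reactions: translation and rotation are given up for vibration, a loss of entropy that the free energy counts and the electronic energy does not.

In electronic energy the reaction energy of the propyl member is -59.9 kcal/mol and that of the trifluoromethyl member -70.2 kcal/mol, so that the trifluoromethyl member lies 10.3 kcal/mol lower.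

In free energy the propyl member shows a reaction energy of -41.6 kcal/mol, the trifluoromethyl member one of -53.2 kcal/mol: a difference of 11.6 kcal/mol, and the trifluoromethyl member lies lower.

The trifluoromethyl member's reaction energy less the propyl member's equals the energy of an exchange on paper, in which the trifluoromethyl member's reaction runs forwards and the propyl member's backwards.

The propyl member's reaction energy shifts by +18.3 kcal/mol between electronic energy and free energy; the trifluoromethyl member's shifts by +17.0 kcal/mol; the difference was -10.3 kcal/mol and becomes -11.6 kcal/mol: a change of 1.3 kcal/mol.

From 36 reactions of this class 42 pairs were formed and counted: this change of the kind of energy shifts a reaction energy by 18.7 kcal/mol and the difference within a pair by 0.6 kcal/mol, median sizes; in eight pairs out of ten the difference changes by at most 1.3 kcal/mol; a lower member can be named in electronic energy in 28 pairs: in free energy the same member is lower in 25, the other in 1, and the call is too close in 2; the pairs counted for the class include this pair.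

For a pair of the class that was not counted, the difference in electronic energy is kept as the estimate in free energy, with 1.3 kcal/mol either way covering eight cases out of ten; of the 28 ranked pairs the ranking survives in 25; one reaction energy alone shifts by 18.7 kcal/mol in the median, at least double the 0.6 kcal/mol of a difference; whether the harmonic treatment is right in itself, these counts do not say.

Carried over unchanged, this pair's difference would be off by 1.3 kcal/mol, within the 1.3 kcal/mol allowed; and the trifluoromethyl member keeps the lower reaction energy from electronic energy to free energy.

How often such an estimate holds was counted on some computed cases of the class; for further cases it may hold less often.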